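I start at the reactant end, with the molecules as drawn: `[CH2:3]=[O+:6][O-:8].O=C1CC[CH:7]=[C:5]1Br>>O=C1CC[C@@H:7]2[O:8][O:6][CH2:3][C@:5]12Br`. The step drawn here, read from left to right, is a 1,3-dipolar cycloaddition of a carbonyl oxide to an alkene.

I read the dipole first. C3 is a methylene end, doubly bonded to O6. O6 carries the positive formal charge. O8 is bonded to O6 and carries the negative one.

Now the alkene. It sits in a five-membered ring that also holds a carbonyl group. C5 and C7 share the ring double bond. C5 carries the bromine and stands next to the carbonyl carbon. C7 carries one hydrogen.

Next I compare the two sides. On the right, C3 is bonded to C5 and O8 is bonded to C7. So C3-C5 and O8-C7 are the new bonds. C3-O6 drops to a single bond. C5-C7 drops to a single bond. O6 stays bonded to both C3 and O8, so a new ring closes through C3, O6, O8, C7 and C5. It shares C5-C7 with the old ring. C5 keeps its bromine.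

That is all the drawing gives me. I need numbers now, and two conventions. For the bonds, by bond order is meant the Wiberg bond order in the IAO basis. For the heights, energies are given in electronic energy at B3LYP-D3(BJ)/def2-SVP in the gas phase, unless something else is named, and a barrier is counted from the complex of the two partners.

I take the path in order. The path runs in one stage. Where does the transition state lie? The transition state lies at 27% of the stretch of the path in which the bonds change. I note that place and go on.

How high is the climb? The calculation gives a barrier in electronic energy above the complex of the two partners at B3LYP-D3(BJ)/def2-SVP in the gas phase that comes to 1.7 kcal/mol. Beside it stands a barrier in electronic energy above the complex of the two partners at ωB97M-V/def2-TZVP//B3LYP-D3(BJ)/def2-SVP in the gas phase that comes to 3.0 kcal/mol.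

The atoms I watch are C3, C5, O8 and C7. At 27% of the stretch of the path in which the bonds change the electronic energy at B3LYP-D3(BJ)/def2-SVP in the gas phase is 1.7 kcal/mol above the complex of the two partners, with C3-C5 at 2.50 Å (bond order 0.18), O8-C7 at 2.24 Å (0.24). How far have C3-C5 and O8-C7 come at the transition state? The two forming bonds have made 19% of their change in bond order at the transition state, on average: by that measure (under 40% early, over 60% late) it is early; where it lies on the way, in per cent of the stretch, is another measure.

I stay with C3-C5 and O8-C7 and move on along the path. At 96% of the stretch of the path in which the bonds change the electronic energy at B3LYP-D3(BJ)/def2-SVP in the gas phase is 43.4 kcal/mol below the complex of the two partners, with C3-C5 at 1.71 Å (bond order 0.88), O8-C7 at 1.52 Å (0.90). In the calculation, at 96% of that stretch the path is not yet at its end: the energy there lies 8.6 kcal/mol above the minimum at the product end of the path. The step as a whole comes to a -52.0 kcal/mol reaction energy in electronic energy between the minima at the two ends of the path at B3LYP-D3(BJ)/def2-SVP in the gas phase.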